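`C[C:9]1=[CH:2]C[CH:8]=[CH:3]1.C[C:6]#[C:5]C#N`

The ring in which the bonds change at the transition state has six atoms: C2, C9, C3 and C8 of the diene `C[C:9]1=[CH:2]C[CH:8]=[CH:3]1`, and C5 and C6 of the alkyne `C[C:6]#[C:5]C#N`. In the diene, a methylene carbon joins C2 to C8 and closes a five-membered ring, and C9 carries a methyl group. C2 is bonded to that methyl-bearing C9, whereas C8 is bonded to C3, which carries only hydrogen. In the alkyne, C5 carries the cyano group and C6 carries a methyl group. The two ends of the diene are therefore different, and so are the two ends of the alkyne.

That gives a fork: the alkyne can meet the diene in two orientations, and the calculation follows each one. One is the para path, `C[C:9]1=[CH:2]C[CH:8]=[CH:3]1.C[C:6]#[C:5]C#N>>C[C:9]1=[CH:3][C@H:8]2C[C@@H:2]1[C:6](C)=[C:5]2C#N`. Here the new bonds tie C2 to the methyl-bearing C6 and C8 to the cyano-bearing C5, giving `CC1=C[C@H]2C[C@@H]1C(C)=C2C#N`. The other is the meta path, `C[C:9]1=[CH:2]C[CH:8]=[CH:3]1.C[C:6]#[C:5]C#N>>C[C:9]1=[CH:3][C@H:8]2C[C@@H:2]1[C:5](C#N)=[C:6]2C`. Here the pairing is exchanged: C2-C5 forms and C8-C6 forms, giving `C[C:9]1=[CH:3][C@H:8]2C[C@@H:2]1[C:5](C#N)=[C:6]2C`. In each product the methylene carbon has become the bridge between C2 and C8. On both paths C9-C3 rises to a double bond, C2-C9 and C3-C8 each drop to a single bond, and the triple bond C5-C6 becomes a double bond.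

Several questions are open. How far have the forming bonds come at each transition state? How high is the barrier on each path? Does either orientation stand apart from the other in the calculation? And how evenly do the two new bonds form in each case?

Progress along a forming bond is followed here through its bond order, and the bond orders are of Wiberg's kind, in the IAO basis, at B3LYP-D3(BJ)/def2-SVP. Take the para transition state. C2-C6 has covered 40% of the way to its product bond order at the para transition state, and C8-C5 has covered 25% of the way to its product bond order. Turning to the meta transition state, where C2 meets C5 and C8 meets C6, C2-C5 has covered 26% of the way to its product bond order at the meta transition state, and C8-C6 has covered 37% of the way to its product bond order.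

With both structures in hand, the question of height comes next. Both paths start from the same two molecules. The setting, unless another is named: electronic energy, ωB97M-V/def2-TZVP//B3LYP-D3(BJ)/def2-SVP, the gas phase, with a barrier measured from the separated molecules. In the calculation, the barrier in electronic energy above the separated molecules at ωB97M-V/def2-TZVP//B3LYP-D3(BJ)/def2-SVP in the gas phase on the meta path, 18.4 kcal/mol, and that on the para path, 18.3 kcal/mol, are about the same. Stated as a gap, the barrier in electronic energy above the separated molecules at ωB97M-V/def2-TZVP//B3LYP-D3(BJ)/def2-SVP in the gas phase of the para path and that of the meta path lie 0.1 kcal/mol apart, which counts as about the same. Do the computed energies separate the two paths? The para path and the meta path lie too close to name a winner.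

What, then, sets the two transition states apart? A first place to look is the overall progress of the forming bonds. The mean share of their change in bond order that the two forming bonds have made at the meta transition state, 32%, and that at the para transition state, 32%, are about the same. The next question is how evenly the two bonds share that progress within each structure. The synchronicity at the meta transition state, 0.82, is larger than that at the para transition state, 0.76. Within the para pairing, at the para transition state, C2-C6 is further along than C8-C5. Where along the way from the starting molecules to the products do the two saddle points stand? The transition state is early in both paths.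

The two products carry the same groups on the same bridged frame, with the methyl and cyano groups exchanged across the new double bond between C5 and C6. How do the two paths compare from start to finish? The reaction energy in electronic energy between the separate, relaxed molecules of the two sides at ωB97M-V/def2-TZVP//B3LYP-D3(BJ)/def2-SVP in the gas phase on the meta path, -39.1 kcal/mol, and that on the para path, -38.8 kcal/mol, are about the same. A final pair of barriers remains, from the method that supplied the geometries. The barrier in electronic energy above the separated molecules at B3LYP-D3(BJ)/def2-SVP in the gas phase on the meta path, 13.5 kcal/mol, and that on the para path, 13.3 kcal/mol, are about the same.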